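`CO[c:5]1[cH:9][cH:7]o[cH:6]1.O=[N+]([O-])[CH:3]=[CH2:4]>>CO[C:5]1=[CH:9][C@H:7]2O[C@@H:6]1[C@@H:3]([N+](=O)[O-])[CH2:4]2`

`N#C[c:5]1[cH:9][cH:7]o[cH:6]1.O=[N+]([O-])[CH:3]=[CH2:4]>>N#C[C:5]1=[CH:9][C@@H:7]2O[C@H:6]1[C@H:3]([N+](=O)[O-])[CH2:4]2`

Read from left to right, both reactions drawn here are of one class: each is a Diels-Alder reaction.

The methoxy member and the cyano member use the same dienophile, nitroethene, with C3 carrying the nitro group and C4 as its methylene end. The diene in each is a furan ring, read around as C6, C5, C9 and C7, with the ring oxygen joining C7 to C6. C6 and C7 are the outer carbons of the diene. Two new carbon-carbon bonds form: C7-C4 and C6-C3. Neither reaction breaks a bond outright. In the same step, C5-C6, C7-C9 and C4-C3 each drop to a single bond, and C9-C5 rises to a double bond. The two members differ in one group, the substituent on C5: a methoxy group, attached through its oxygen, in the methoxy member, and a cyano group, attached through its carbon, in the cyano member. C5 is an inner carbon of the diene. It takes part in neither new bond and stands next to C6, an atom that receives one. Each product is a bicycle: a six-membered carbon ring of C3, C4, C7, C9, C5 and C6, bridged across C6 and C7 by the furan oxygen. The nitro group stays on C3, and the varied group sits on C5 of the C9-C5 double bond.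

Both members' barriers are counted from the separated molecules; the level and the medium stay the same throughout: B3LYP-D3(BJ)/def2-SVP, in the gas phase; both kinds of energy are computed on one set of geometries, optimised at B3LYP-D3(BJ)/def2-SVP, with the harmonic frequencies from there; which barrier is the lower is said only for gaps over 1.0 kcal/mol; for the free energies every molecule counts as an ideal gas at 1 atm and 298.15 K; the free energy, unlike the electronic energy, counts that two separate molecules give up free motion to reach one saddle point.

In electronic energy, the methoxy member has a barrier of 6.0 kcal/mol and the cyano member one of 14.2 kcal/mol; between the two lies a gap of 8.2 kcal/mol, the methoxy member being the lower.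

In free energy one finds a barrier of 20.9 kcal/mol for the methoxy member and of 28.8 kcal/mol for the cyano member: the methoxy member has the lower barrier, by 7.9 kcal/mol.

The methoxy member's barrier moves by +14.9 kcal/mol from electronic energy to free energy, the cyano member's by +14.6 kcal/mol; the cyano member's barrier less the methoxy member's makes a gap of +8.2 kcal/mol before the change and of +7.9 kcal/mol after, a move of 0.3 kcal/mol.

Among 3,505 counted pairs that 3,749 reactions of the class form, 15.0 kcal/mol is the median size of a barrier's move and 0.3 kcal/mol that of a gap's; eight of ten gaps move by 0.7 kcal/mol or less; counted over the 2,051 pairs whose gap is called in electronic energy: the same order in free energy in 1,832, the other order in 1, too close to call in 218; the count takes in this pair too.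

With a further pair of the class in view, the estimate of the gap in free energy is the gap in electronic energy, to within 0.7 kcal/mol in eight cases of ten; a barrier by itself moves by 15.0 kcal/mol in the median, at least twice as far as a gap (0.3 kcal/mol); none of these numbers says how accurate the harmonic treatment is.

The gap of this pair moves by 0.3 kcal/mol, which lies within the 0.7 kcal/mol that covers eight cases of ten; the pair's order holds: the methoxy member has the lower barrier in electronic energy and in free energy.

How often such an estimate holds was counted on some computed cases of the class; for further cases it may hold less often.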